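The question: how high is the barrier of the step `CC[N:7]=[N+:6]=[N-:1].C[C:9]#[C:2]c1cccnc1>>CC[n:7]1[n:6][n:1][c:9](C)[c:2]1-c1cccnc1`, and what does its transition state look like?

The forecaster could see the structures, the bonds that change, the level, the medium and the question, and it could see no number of the calculation. As drawn, from left to right, this step is a 1,3-dipolar cycloaddition of an azide to an alkyne. Partner A is `CC[N:7]=[N+:6]=[N-:1]`, which bears N1, N6 and N7, and partner B is `C[C:9]#[C:2]c1cccnc1`, which bears C2 and C9. In partner A, N7 carries the ethyl group and N1 is the terminal nitrogen. In partner B, C2 carries the pyridyl ring and C9 carries the methyl group. Two bonds form, N7-C2 and N1-C9. The product ring has five atoms, N7, N6, N1, C9 and C2, and C2-C9, drawn as a triple bond in partner B, stands inside that ring.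

The forecaster reasoned that both linear partners would have to bend considerably before the new bonds could develop. The forecaster judged that neither partner would be strongly activated and that the frontier orbital gap should stay wide. A bimolecular association in the gas phase should pay a large entropy price on top of the electronic barrier. The forecaster inferred its value for the barrier from these points. For the lengths, the forecaster reasoned that N1-C9 should be the more advanced bond, since it mistook the terminal nitrogen for the more nucleophilic end of the dipole, which in an azide is the substituted nitrogen, here N7. The forecaster expected C9 to be the easier carbon to reach. The forecaster expected N7-C2 to stay the longer bond because the ethyl group and the aromatic ring would hem it in. The forecaster reasoned that the step would be strongly exergonic and that bond formation would be only partly advanced; it concluded that the transition state would be central.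

The geometry comes first. The optimised transition state has a single imaginary frequency of 424i cm-1. One of the two new bonds joins the ethyl-bearing nitrogen to the pyridyl-bearing carbon. The calculation finds N7-C2 measuring 2.22 Å at the transition state. The forecast of 2.30 Å for N7-C2 was 0.08 Å too long, which counts as a hit. The other new bond joins the terminal nitrogen to the methyl-bearing carbon. For this contact the optimised structure has N1-C9 measuring 2.15 Å. The forecast of 2.15 Å for N1-C9 was exactly right, which counts as a hit. The finished ring has N7-C2 measuring 1.37 Å at the product end of the path and N1-C9 measuring 1.36 Å. N7-C2 makes up 36% of the stretching of the two forming bonds in the imaginary mode, and N1-C9 makes up 64% of the stretching of the two forming bonds in the imaginary mode.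

The bonding at the saddle point is the next matter. By bond order is meant the Wiberg bond order in the IAO basis, by charge the IAO charge, at B3LYP-D3(BJ)/def2-SVP. The two new bonds carry an N7-C2 bond order of 0.25 at the transition state and an N1-C9 bond order of 0.31. The bonds of the azide chain and the drawn triple bond stand at an N7-N6 bond order of 1.47, an N6-N1 bond order of 2.11 and a C2-C9 bond order of 2.41. The two partners bear a net charge of 0.01 e on partner A at the transition state and a net charge of -0.01 e on partner B at the transition state. N7-C2 has covered 21% of the way to its product bond order at the transition state, and N1-C9 has covered 23% of the way to its product bond order. N1-C9 and N7-C2 are about equally far along at the transition state. The two forming bonds have made 22% of their change in bond order on average at the transition state. The blind forecast that the transition state would be central does not hold: this is an early transition state. The path has a single stage.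

That leaves the energies. Unless something else is named, an energy here is a free energy (harmonic, 1 M) at PBE0-D3(BJ)/def2-TZVP on geometries from B3LYP-D3(BJ)/def2-SVP in the gas phase, and a barrier is counted from the separated molecules. For the overall step the calculation yields a reaction energy of -56.5 kcal/mol in free energy (harmonic, 1 M) between the separate, relaxed molecules of the two sides at PBE0-D3(BJ)/def2-TZVP//B3LYP-D3(BJ)/def2-SVP in the gas phase. Two continuum media come next. Going from the gas phase to the SMD (solvation model based on density) continuum model of toluene at B3LYP-D3(BJ)/def2-SVP, in electronic energy, moves the barrier, counted from the separated molecules, by 0.9 kcal/mol, which counts as about the same. Going from the gas phase to the SMD (solvation model based on density) continuum model of acetonitrile at B3LYP-D3(BJ)/def2-SVP, in electronic energy, raises the barrier, counted from the separated molecules, by 1.9 kcal/mol. The remaining question is the height of the barrier in the gas phase. In the calculation, keeping the structures of the saddle point and of the minima on both sides as B3LYP-D3(BJ)/def2-SVP gave them, the barrier in free energy (harmonic, 1 M) above the separated molecules in the gas phase is 26.4 kcal/mol at B3LYP-D3(BJ)/def2-SVP, 26.4 kcal/mol at PBE0-D3(BJ)/def2-SVP, 31.6 kcal/mol at ωB97X-D/6-311+G(d,p), 30.2 kcal/mol at ωB97X-D/def2-SVP and 29.7 kcal/mol at PBE0-D3(BJ)/def2-TZVP. The blind forecast of 31.0 kcal/mol for the barrier in free energy (harmonic, 1 M) above the separated molecules at PBE0-D3(BJ)/def2-TZVP//B3LYP-D3(BJ)/def2-SVP in the gas phase was 1.3 kcal/mol too high, which counts as a hit.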